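The diene `C=CC=C` is the same in both reactions; the partner is `[CH2:7]=[C:6](C)[N+](=O)[O-]` in the nitro member and `[CH2:7]=[C:6](C)C=O` in the formyl member. Each partner bears a methyl group and the varied group on C6, while C7 is a bare methylene end. The varied group therefore sits directly on an atom that gains a bond. The nitro group binds C6 through a nitrogen atom with a formal positive charge, the formyl group through its carbonyl carbon. The labelled reactions are `[CH2:1]=[CH:8][CH:4]=[CH2:3].C[C:6]([N+](=O)[O-])=[CH2:7]>>C[C@:6]1([N+](=O)[O-])[CH2:3][CH:4]=[CH:8][CH2:1][CH2:7]1` for the nitro member and `[CH2:1]=[CH:8][CH:4]=[CH2:3].C[C:6](C=O)=[CH2:7]>>C[C@@:6]1(C=O)[CH2:3][CH:4]=[CH:8][CH2:1][CH2:7]1` for the formyl member. Read from these, C1-C7 forms, C3-C6 forms, and a ring of six atoms closes. C8-C4 rises to a double bond, and C1-C8, C4-C3 and C7-C6 each drop to a single bond.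

From the structures alone, the forecaster reasoned that the nitro group would pull electron density out of the double bond more strongly than the formyl group. The forecaster expected a tighter frontier-orbital match with the diene in the nitro member. The forecaster reasoned that the formyl partner would prefer its s-trans form at rest, so that its barrier would include a conformational penalty. The forecaster concluded that the nitro member would have the lower barrier, and it guessed the width of the gap between the two.

What follows is electronic energy at ωB97M-V/def2-TZVP on geometries from B3LYP-D3(BJ)/def2-SVP in the gas phase wherever nothing else is named, with each barrier counted from the separated molecules. On the order of the two members, the blind forecast that the nitro member would have the lower barrier holds: the barrier in electronic energy above the separated molecules at ωB97M-V/def2-TZVP//B3LYP-D3(BJ)/def2-SVP in the gas phase for the formyl member, 19.7 kcal/mol, is higher than that for the nitro member, 17.3 kcal/mol. The blind forecast of 3.0 kcal/mol for the gap by which the nitro member would lie below the other, both barriers taken in electronic energy above the separated molecules at ωB97M-V/def2-TZVP//B3LYP-D3(BJ)/def2-SVP in the gas phase, came out 0.6 kcal/mol too large, which counts as a hit. In the calculation, the barrier in electronic energy above the separated molecules at ωB97M-V/def2-TZVP//B3LYP-D3(BJ)/def2-SVP in the gas phase of the nitro member lies 2.4 kcal/mol below that of the formyl member.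

By bond order is meant the Wiberg bond order in the IAO basis, at B3LYP-D3(BJ)/def2-SVP. At the transition state of each member the reacting atoms form a ring of six atoms, endo in both, and the formyl member is also s-cis. The varied group stands on C6. The bonds to ask about are C3-C6 and then C1-C7. The transition state is early in both members. Across the pair, the two members are about the same in the mean share of their change in bond order that the two forming bonds have made, the share of its change in bond order that C1-C7 has made and the share of its change in bond order that C3-C6 has made, all at the transition state. Inside each member, the two forming bonds can be set against each other: at the transition state of the nitro member, C1-C7 is further along than C3-C6, and at the transition state of the formyl member, C3-C6 is less advanced than C1-C7. How evenly do the two new bonds develop? The synchronicity at the transition state of the nitro member, 0.70, is larger than that at the transition state of the formyl member, 0.58.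

The step ends at the ring products `C[C@]1([N+](=O)[O-])CC=CCC1` and `C[C@@]1(C=O)CC=CCC1`. For these, the reaction energy in electronic energy between the separate, relaxed molecules of the two sides at ωB97M-V/def2-TZVP//B3LYP-D3(BJ)/def2-SVP in the gas phase for the formyl member, -43.1 kcal/mol, is higher than that for the nitro member, -49.7 kcal/mol. Finally, the barrier in electronic energy above the separated molecules at B3LYP-D3(BJ)/def2-SVP in the gas phase for the formyl member, 12.5 kcal/mol, is higher than that for the nitro member, 10.2 kcal/mol.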